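`N#C[S@:6]([S:2][CH3:9])=[O:5]>>[CH2:9]=[S:2].N#C[S:6][OH:5]`

`FC(F)(F)[S@:6]([S:2][CH3:9])=[O:5]>>[CH2:9]=[S:2].FC(F)(F)[S:6][OH:5]`

Each of the two reactions drawn here, read from left to right, is a syn elimination of a thiosulfinate over five centres, giving a thiocarbonyl compound and a sulfenic acid.

A single group separates the two starting materials: the cyano member has a cyano group on S6, and the trifluoromethyl member has a trifluoromethyl group on that same atom. The rest of the drawing is shared. Each molecule is a thiosulfinate, in which S6 is double-bonded to O5 and single-bonded to S2, and S2 carries a methyl group with C9 as its carbon. In both reactions H9 moves from C9 to O5: the H9-O5 bond forms, while the H9-C9 and S2-S6 bonds break. C9-S2 rises to a double bond and S6-O5 drops to a single bond. The changed group sits directly on S6, an atom that loses its bond to S2. The products are the thiocarbonyl compound, with C9 double-bonded to S2, the same for both members, and a sulfenic acid in which S6 keeps the changed group and O5 carries the former H9.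

Every barrier below is an electronic energy in the gas phase; each structure is the one optimised at B3LYP-D3(BJ)/def2-SVP, whatever the level of its energy; two barriers that lie 1.0 kcal/mol or less apart count as too close to call; for either member a barrier is the height above the reactant at its lowest located minimum.

For the cyano member the barrier at B3LYP/def2-SVP is 15.3 kcal/mol, for the trifluoromethyl member it is 17.6 kcal/mol: the cyano member has the lower one, by 2.3 kcal/mol.

At B3LYP-D3(BJ)/def2-SVP the barrier is 15.8 kcal/mol for the cyano member and 17.9 kcal/mol for the trifluoromethyl member: the cyano member has the lower one, by 2.1 kcal/mol.

Set against B3LYP/def2-SVP, B3LYP-D3(BJ)/def2-SVP moves the cyano member's barrier by +0.5 kcal/mol and the trifluoromethyl member's by +0.3 kcal/mol: the gap (the trifluoromethyl member's barrier less the cyano member's) goes from +2.3 kcal/mol to +2.1 kcal/mol and so moves by 0.2 kcal/mol.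

Among 64 counted pairs that 51 reactions of the class form, the sizes of the moves have these medians: 0.9 kcal/mol for a barrier, 0.6 kcal/mol for a gap; for eight of ten gaps the move is 1.0 kcal/mol or less; of the 27 pairs whose gap is called at B3LYP/def2-SVP, the order is kept at B3LYP-D3(BJ)/def2-SVP by 23, turned round by none and too close to call for 4; this pair is among those counted.

Should a further pair of this class come up, take the gap at B3LYP/def2-SVP as the estimate of the gap at B3LYP-D3(BJ)/def2-SVP, usually to within 1.0 kcal/mol; the barriers themselves move somewhat further: 0.9 kcal/mol in the median against 0.6 kcal/mol, less than twice as far; what is counted is how the change of level carries through a pair, not the error of either level.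

This pair's gap moves by 0.2 kcal/mol, within the 1.0 kcal/mol that eight of ten keep; and the order stands: the lower barrier is the cyano member's at B3LYP/def2-SVP and at B3LYP-D3(BJ)/def2-SVP.

How often such an estimate holds was counted on some computed cases of the class; for further cases it may hold less often.

Oxidised sulfur needs a larger basis than def2-SVP. Outside that comparison, on the same geometries, the more reliable ωB97M-V/def2-TZVP gives barriers of 28.7 kcal/mol for the cyano member and 29.4 kcal/mol for the trifluoromethyl member. By those values the two barriers are too close to rank.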